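Begin where nothing has changed yet: the reactant `N#Cc1ccc([C:6]#[C:3][CH2:4][O:9][CH:5]=[CH2:1])cc1`, to be turned into `N#Cc1ccc([C:6]([CH2:1][CH:5]=[O:9])=[C:3]=[CH2:4])cc1`. What can be read off these two drawings alone? A vinyl group, C1 and C5, hangs on the oxygen O9. O9 is bonded to the methylene carbon C4, C4 to the alkyne carbon C3, and C3 to C6, which carries the ring with the cyano group. In the product C1 is bonded to C6, and O9 has let go of C4.

So the list of changes is this. C1-C6 forms. O9-C4 breaks. C5-O9 rises to a double bond, which gives the aldehyde. C4-C3 rises to a double bond, and C3-C6 drops to a double bond, which gives the allene. C1-C5 drops to a single bond. The reacting atoms C1, C5, O9, C4, C3 and C6 close a ring of six atoms at the transition state.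

A drawing says nothing about distances or energies, and a sceptic wants both. How long is each of the two bonds at a given place on the way? Where on the path does the transition state lie? How high is the barrier, and does the number stay the same at a second level? Does the path hold any intermediate?

Two conventions have to be fixed, or the numbers mean nothing. For the energies, the level is B3LYP-D3(BJ)/def2-SVP in the gas phase and the energies are given in electronic energy, unless something else is named; a barrier is counted from the minimum at the reactant end of the path. For the bonds, bond orders are Wiberg bond orders in the IAO basis.

The matter of an intermediate comes up at once, and in the calculation the path runs in one stage.

Now onto the path itself. The things to look at are the gap between C1 and C6 and the link from O9 to C4, each with its length and bond order, and the energy beside them. 25% into the stretch of the path in which the bonds change, the electronic energy at B3LYP-D3(BJ)/def2-SVP in the gas phase stands at 23.9 kcal/mol above the minimum at the reactant end of the path; C1-C6 is 2.35 Å long (bond order 0.16), O9-C4 is 1.60 Å long (0.75).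

Next to be known is the place of the top. According to the optimised path, the transition state lies at 41% of the stretch of the path in which the bonds change. What does that mean for its character? Judged by how far the bond changes have come, the transition state is early.

How high is it there? The path's own top stands for a barrier of 28.1 kcal/mol in electronic energy above the minimum at the reactant end of the path at B3LYP-D3(BJ)/def2-SVP in the gas phase. One method alone is thin evidence, and a single-point energy on the same geometry yields a barrier of 32.5 kcal/mol in electronic energy above the minimum at the reactant end of the path at ωB97M-V/def2-TZVP//B3LYP-D3(BJ)/def2-SVP in the gas phase.

How does each of the two bonds progress? For the new bond, C1-C6 reaches half of its change at 52% of the stretch of the path in which the bonds change. For the bond to oxygen, O9-C4 reaches half of its change at 44% of that stretch.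

What remains is the product end. The same two distances are to be checked again, and with them the energy relative to the start. 98% into the stretch of the path in which the bonds change, the electronic energy at B3LYP-D3(BJ)/def2-SVP in the gas phase stands at 4.1 kcal/mol below the minimum at the reactant end of the path; C1-C6 is 1.58 Å long (bond order 0.92), O9-C4 is 2.39 Å long (0.04).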